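`c1cc([C:8](c2ccoc2)=[O+:6][O-:1])co1.[OH2:9]>>c1cc([C:8](c2ccoc2)([O:6][OH:1])[OH:9])co1`

`c1cc([C:8](c2ccoc2)=[O+:6][O-:1])co1.C[OH:9]>>C[O:9][C:8](c1ccoc1)(c1ccoc1)[O:6][OH:1]`

One class holds both reactions shown: taken from left to right as drawn, either one is an addition of the O-H bond of a single water or alcohol molecule across a carbonyl oxide, computed in the gas phase.

Both reactions start from one and the same carbonyl oxide, `c1cc([C:8](c2ccoc2)=[O+:6][O-:1])co1`. Its C8 carries two furan rings, each joined through a ring carbon, and is double-bonded to O6. O6 bears a positive charge and is joined to O1, which bears a negative charge. In the hydrogen member the partner on the left-hand side is water, `[OH2:9]`; in the methyl member it is methanol, `C[OH:9]`. Each right-hand side is a single neutral molecule: `c1cc([C:8](c2ccoc2)([O:6][OH:1])[OH:9])co1` in the hydrogen member and `C[O:9][C:8](c1ccoc1)(c1ccoc1)[O:6][OH:1]` in the methyl member.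

In both reactions the right-hand side has two bonds that the left-hand side lacks: C8-O9 forms, joining the partner to the carbon, and O1-H9 forms, capping the end oxygen with a hydrogen. O9-H9 is lost. C8-O6 drops to a single bond, and the formal charges on O6 and O1 are gone.

The one group that is changed stands on O9: a hydrogen atom in the hydrogen member, a methyl group in the methyl member. O9 is itself an atom whose bonds change, and the group is bonded directly to it on each side. On the left-hand side O9 carries this group and H9. On the right-hand side O9 carries this group and C8, and so stands between the group and C8.

Reaction energies are ranked with their signs, the more negative being the lower, and not ranked at 1.0 kcal/mol or less apart; at neither level is a structure relaxed again: reactants and products stand as optimised at B3LYP-D3(BJ)/def2-SVP; a reaction energy is, for both members, the difference between the separate, relaxed molecules of the two sides, left-hand side subtracted from right-hand side; the four reaction energies are electronic energies, computed for the gas phase.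

For the reaction energy at B3LYP-D3(BJ)/def2-SVP the calculation returns -32.9 kcal/mol for the hydrogen member and -34.1 kcal/mol for the methyl member; the methyl member's reaction energy is the lower of the two, by 1.2 kcal/mol.

At ωB97M-V/def2-TZVP the reaction energy of the hydrogen member is -35.4 kcal/mol and that of the methyl member -38.2 kcal/mol, so that the methyl member lies 2.8 kcal/mol lower.

Run the methyl member's reaction forwards and the hydrogen member's backwards, on paper: the energy of that exchange is the methyl member's reaction energy less the hydrogen member's.

Putting ωB97M-V/def2-TZVP in place of B3LYP-D3(BJ)/def2-SVP shifts the hydrogen member's reaction energy by -2.5 kcal/mol and the methyl member's by -4.1 kcal/mol: the difference goes from -1.2 kcal/mol to -2.8 kcal/mol, a change of 1.6 kcal/mol.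

From 119 reactions of this class 156 pairs were formed and counted: 1.1 kcal/mol is the median size of a difference's change, 1.4 kcal/mol that of a reaction energy's shift; in eight pairs out of ten the change is 1.8 kcal/mol or less; 99 pairs can be ranked at B3LYP-D3(BJ)/def2-SVP, and at ωB97M-V/def2-TZVP the ranking is unchanged in 85, reversed in 1 and lost, as too close, in 13; this pair is one of the pairs counted for the class.

For one more pair from the class, take the difference at ωB97M-V/def2-TZVP to be its value at B3LYP-D3(BJ)/def2-SVP: within 1.8 kcal/mol of that value eight times out of ten; the ranking is kept in 85 of 99 ranked pairs; one reaction energy alone shifts by 1.4 kcal/mol in the median, more than the 1.1 kcal/mol of a difference but short of double; what is measured is the change of level, not the error of either level.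

For this pair the rule is off by 1.6 kcal/mol, a miss within the 1.8 kcal/mol that covers eight pairs in ten; the methyl member stays the lower member, at B3LYP-D3(BJ)/def2-SVP and at ωB97M-V/def2-TZVP.

How often such an estimate holds was counted on some computed cases of the class; for further cases it may hold less often.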